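`CC(=O)[N-:1]/[N+:6](C)=[N:5]/C.COC(=O)O[CH:7]=[CH2:3]`

Two bonds have to be made here, N5-C7 and N1-C3, in the reaction `CC(=O)[N-:1]/[N+:6](C)=[N:5]/C.COC(=O)O[CH:7]=[CH2:3]>>COC(=O)O[C@H:7]1[N:5](C)[N:6](C)[N:1](C(C)=O)[CH2:3]1`. As drawn, from left to right, this step is a 1,3-dipolar cycloaddition of an azimine to an alkene.

On the left stand two molecules. The azimine is a chain of three nitrogens, N1, N6 and N5. N1 carries the acetyl group and a formal negative charge. N6, in the middle of the chain, carries a methyl group and a formal positive charge. N5 carries the other methyl group and is drawn doubly bonded to N6. The alkene has C7 and C3 as its two carbons. C7 holds one hydrogen and the oxygen of a methyl carbonate group, and C3 is a methylene end with two hydrogens and no substituent.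

Now the bookkeeping, the way I would do it with a pencil. N5 goes onto C7, the carbon with the carbonate oxygen, and the new bond N5-C7 forms. N1 goes onto C3, the methylene end, and the new bond N1-C3 forms. N5-N6 drops to a single bond. C7-C3 drops to a single bond. No bond is lost outright, and the acetyl, methyl and carbonate groups ride through untouched. The two formal charges are gone from the product, which is neutral as drawn.

The product is a five-membered ring of three nitrogens and two carbons, with the atoms in the order C7, N5, N6, N1, C3 and back to C7. Each nitrogen in that ring holds one group: a methyl on N5, a methyl on N6, the acetyl on N1. C7 keeps its carbonate oxygen and now stands between N5 and C3. C3, still a methylene, stands between C7 and N1. C7 is also drawn as a stereocentre. Each end of the alkene meets a different end of the azimine: the oxygen-bearing carbon meets the methyl-bearing nitrogen, and the unsubstituted carbon meets the acetyl-bearing nitrogen.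

A drawing stops at the two ends of the path; the calculation followed it from the saddle point down to both. The transition state of this path has the endo shape.

A bond's progress is the share made of its change in Wiberg bond order from end to end of the path; the energies, electronic, in the gas phase, at B3LYP-D3(BJ)/def2-SVP, count from the complex of the two partners. This step's barrier is 18.0 kcal/mol and its reaction energy -28.0 kcal/mol. At the saddle point N5-C7 measures 2.14 Å (bond order 0.38) and N1-C3 measures 2.02 Å (bond order 0.43). At the saddle point the two forming bonds have come 39% of their way on the mean; its class, 45 steps computed alike, has a median of 39%, with eight of ten from 35% to 41%: this step lies inside that span. Up to a reaction energy of -26.9 kcal/mol, their median, these steps make up the more downhill half, with saddle points at a median of 38%; the other half at 40%: in this class the bonds have come less far at the saddle points of the more downhill steps; this step is of the more downhill half. Three classes, computed alike and ordered by their median reaction energies, each with that median and, behind it, the median of how far the bonds have come at its saddle points: a 1,3-dipolar cycloaddition of a nitrone to an alkyne, 223 steps: -43.3 kcal/mol, 31%; this step's class, 45 steps: -26.9 kcal/mol, 39%; a Chugaev elimination, 42 steps: +2.6 kcal/mol, 45%. Eight of ten or more of the steps of this step's class keep within 4 points of its median; allow for as much on a next step of the class; less far the more downhill that next step is.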